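The reaction `O=C[C@@H:5]1[CH:8]=[N:2][CH2:6]1>>O=C/[CH:5]=[CH:8]\[N:2]=[CH2:6]` starts from a four-membered ring that carries a formyl group. This group sits on C5, which also bears one hydrogen. One neighbour of C5 in the ring is C8, which bears one hydrogen and is double-bonded to N2. The other neighbour is C6, a methylene carbon bonded to N2. The step drawn here, read from left to right, is a four-electron ring opening of a 1-azetine.

Comparing the two sides of the arrow gives the bond changes. C5-C6 breaks, and this is the one bond that is lost outright. C5-C8 rises to a double bond, N2-C6 rises to a double bond, and C8-N2 drops to a single bond. The carbon-oxygen double bond of the formyl group is drawn unchanged on both sides, and C6 ends as a methylene end on N2.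

Two measures follow these changes: the bond orders are of Wiberg's kind, in the IAO basis and the charges are IAO charges, at B3LYP-D3(BJ)/def2-SVP. How far has C5-C6 stretched at the saddle point, and how much of its bonding remains there? Have the three other bonds moved along with it? Does electron density gather on C5, next to the formyl group, or on C6 as the ring opens?

The bond starts with C5-C6 at 1.57 Å at the reactant end of the path, and the optimised saddle point has C5-C6 at 2.12 Å at the transition state. That stretched bond shows a bond order of 0.54 for C5-C6, and C5-C6 has covered 47% of the way to its product bond order. The three remaining bonds of the ring stand at a bond order of 1.24 for C5-C8, a bond order of 1.32 for N2-C6 and a bond order of 1.65 for C8-N2. This is a central transition state, and along the path the bonds change in one stage.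

For the ring carbons, C5 carries a charge of -0.20 e on C5 at the reactant end of the path and a charge of -0.21 e on C5 at the transition state. C6 carries a charge of -0.12 e on C6 at the reactant end of the path and a charge of -0.07 e on C6 at the transition state.

How high is the climb to this point? Barriers are counted from the reactant at its lowest located minimum; unless something else is named they are given in free energy (low modes after Grimme, 1 atm), in the gas phase, at ωB97M-V/def2-TZVP//B3LYP-D3(BJ)/def2-SVP. In the calculation, the barrier in free energy (low modes after Grimme, 1 atm) above the reactant at its lowest located minimum in the gas phase, always with the saddle point and the minima on both sides as optimised at B3LYP-D3(BJ)/def2-SVP, comes to 24.3 kcal/mol at B3LYP-D3(BJ)/def2-SVP, 24.9 kcal/mol at B3LYP/6-31G(d), 27.5 kcal/mol at M06-2X/def2-TZVP, 27.3 kcal/mol at PBE0-D3(BJ)/def2-SVP and 28.0 kcal/mol at ωB97M-V/def2-TZVP. Does a change of medium move this figure? Going from the gas phase to the SMD (solvation model based on density) continuum model of acetonitrile at B3LYP-D3(BJ)/def2-SVP, in electronic energy, moves the barrier, counted from the reactant at its lowest located minimum, by 0.7 kcal/mol, which counts as about the same. Where does the step end? The calculation closes it with a reaction energy of -6.8 kcal/mol in free energy (low modes after Grimme, 1 atm) between the separate, relaxed molecules of the two sides at ωB97M-V/def2-TZVP//B3LYP-D3(BJ)/def2-SVP in the gas phase.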